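Student: How high is the barrier for splitting ethylene out of this bicycle, and what does the transition state look like?

Let us begin with what a forecaster had in hand before any number existed. It saw the drawn reactant `O=C1C[N:3]2[CH2:7][CH2:8][C@@H:5]12`, the two products `[CH2:7]=[CH2:8]` and `O=C1C[N:3]=[CH:5]1`, the list of bonds that change, and the method to be used. It saw no energy, no length and no bond order. From the drawing anyone can read that two four-membered rings share the N3-C5 bond. One ring holds N3, C7, C8 and C5; the other holds the ketone carbon. In this step C8-C5 breaks and N3-C7 breaks. C7 and C8 leave as ethylene, and the remaining ring is drawn with a double bond from N3 to C5.

The forecaster reasoned that a four-membered ring opening across two opposite bonds has a poor orbital match. It therefore expected an uneven transition state, with one bond stretched a long way and the other only partly. The forecaster argued that radical character on C5 would be stabilised by its neighbours, the nitrogen and the carbonyl group. Cutting at nitrogen instead should, in the forecaster's view, give a poorer radical. It thus guessed that C8-C5 would be the longer of the two breaking bonds at the saddle point, and that N3-C7 would stay closer to its bonded length. On the energy, the forecaster thought that opening the small ring and making two new pi bonds should bring the barrier down. It also thought that the poor orbital match would keep the barrier high all the same. For the position, the forecaster judged that a transition state with one bond largely gone and the rest only partly developed should be central.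

Now to the optimised structures, bond by bond. The carbon-carbon bond of the ring starts with C8-C5 measuring 1.55 Å at the reactant end of the path, and the saddle point has C8-C5 measuring 1.97 Å at the transition state. On this distance, the forecast of 2.20 Å for C8-C5 was 0.23 Å too long. The bond from nitrogen to the methylene carbon begins with N3-C7 measuring 1.49 Å at the reactant end of the path and arrives at N3-C7 measuring 2.06 Å at the transition state. The forecast of 1.75 Å for N3-C7 was 0.31 Å too short.

How far have the bonds come by then? A word on definitions: bond orders are Wiberg bond orders in the IAO basis and charges are IAO charges, at B3LYP-D3(BJ)/def2-SVP. The computed structure shows a bond order of 0.39 for C8-C5 at the transition state and a bond order of 0.26 for N3-C7, and the bond order of N3-C7 at the transition state, 0.26, is smaller than that of C8-C5, 0.39. In terms of progress, C8-C5 has made 60% of its change in bond order at the transition state, while N3-C7 has made 74% of its change in bond order. The future ethylene bond carries a bond order of 1.18 for C7-C8, and the future imine bond a bond order of 1.09 for N3-C5. The same analysis yields a synchronicity of 0.90 at the transition state, and along the path the bonds change in one stage. On average the two breaking bonds stand at 67% of their change in bond order at the transition state. As for where the saddle point lies on the way, the blind forecast that the transition state would be central does not hold: the transition state is late.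

The reacting atoms form a ring of four atoms at this point, and the vibration that carries the molecule across has a single imaginary frequency of 1051i cm-1. Within that motion, C8-C5 makes up 58% of the stretching of the two breaking bonds in the imaginary mode, and N3-C7 makes up 42% of the stretching of the two breaking bonds in the imaginary mode.

That leaves your question about height. For the convention, what follows is electronic energy at ωB97M-V/def2-TZVP on geometries from B3LYP-D3(BJ)/def2-SVP in the gas phase wherever nothing else is named, with each barrier counted from the minimum at the reactant end of the path. The two ends of the path are separated by a reaction energy of 15.1 kcal/mol in electronic energy between the minima at the two ends of the path at ωB97M-V/def2-TZVP//B3LYP-D3(BJ)/def2-SVP in the gas phase. The climb itself comes out as an 85.2 kcal/mol barrier in electronic energy above the minimum at the reactant end of the path at ωB97M-V/def2-TZVP//B3LYP-D3(BJ)/def2-SVP in the gas phase. Regarding this energy, the blind forecast of 38.0 kcal/mol for the barrier in electronic energy above the minimum at the reactant end of the path at ωB97M-V/def2-TZVP//B3LYP-D3(BJ)/def2-SVP in the gas phase was 47.2 kcal/mol too low.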